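`CC(=O)[N-:9][N+:6](C)=[CH2:2].c1cncc([C:8]#[CH:7])c1>>CC(=O)[N:9]1[N:6](C)[CH2:2][C:8](c2cccnc2)=[CH:7]1`

`CC(=O)[N-:9][N+:6](C)=[CH2:2].CC(C)[C:8]#[CH:7]>>CC(=O)[N:9]1[N:6](C)[CH2:2][C:8](C(C)C)=[CH:7]1`

The pair shown is made of two reactions of a single class: each time, from left to right as drawn, a 1,3-dipolar cycloaddition of an azomethine imine to an alkyne.

The single change between the two structures is the group on C8: a 3-pyridyl group in the 3-pyridyl member, an isopropyl group in the isopropyl member. In both members the left-hand side holds two separate molecules. One is the azomethine imine, in which N6 carries the positive formal charge and N9 the negative one; N6 is double-bonded to C2 and single-bonded to N9. The other is a terminal alkyne, in which C8 and C7 share a triple bond and C7 carries a hydrogen atom. The right-hand side is a single neutral molecule with a five-membered ring. That ring runs through N9, N6, C2, C8 and C7. Two new bonds stand there that the left-hand side lacks: C2-C8 and N9-C7. C2-N6 drops to a single bond, and C8-C7, triple on the left, is a double bond on the right. No bond is gone entirely; the two formal charges are gone. The changed group sits directly on C8, an atom whose bonds change. On the left, C8 is an alkyne carbon; on the right, it is the ring carbon bonded to C2 and double-bonded to C7. In the 3-pyridyl member, a pyridine ring carbon is attached to C8, and one carbon atom separates that carbon from the pyridine nitrogen. In the isopropyl member, the central carbon of the isopropyl group is attached to C8.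

Only the medium changes; the reaction energies stay electronic and at B3LYP-D3(BJ)/def2-SVP; the structures of reactants and products were optimised once, in the gas phase, and both media use them; one definition serves both members: right-hand side less left-hand side, taken between the separate, relaxed molecules of the two sides; which member has the lower, that is the more negative, reaction energy is said only for differences above 1.0 kcal/mol. The 3-pyridyl member has a reaction energy of -66.4 kcal/mol in the gas phase, the isopropyl member one of -64.0 kcal/mol; the difference comes to 2.4 kcal/mol, and the lower value belongs to the 3-pyridyl member. The 3-pyridyl member's reaction energy in a conductor-like polarizable continuum model of toluene amounts to -64.4 kcal/mol, the isopropyl member's to -61.7 kcal/mol: a difference of 2.7 kcal/mol, and the 3-pyridyl member lies lower. The difference, the isopropyl member's reaction energy less the 3-pyridyl member's, is what a formal exchange would cost or give: the isopropyl member's reaction forwards together with the 3-pyridyl member's backwards. On going from the gas phase to the conductor-like model of toluene the reaction energy of the 3-pyridyl member shifts by +2.0 kcal/mol, the one of the isopropyl member by +2.3 kcal/mol; the difference between the two changes by 0.3 kcal/mol, from +2.4 kcal/mol to +2.7 kcal/mol. For this class the count runs over 263 pairs, which draw on 257 reactions: signs aside, the median is 3.1 kcal/mol for a reaction energy's shift and 0.3 kcal/mol for a difference's change, and 0.7 kcal/mol bounds the change in eight pairs out of ten; for the 197 pairs that can be ranked in the gas phase, the ranking in the conductor-like model of toluene is the same in 191, reversed in none and too close to call in 6; this pair is one of the pairs counted for the class. On a further pair from this class, carry the difference in the gas phase over unchanged; eight times out of ten the difference in the conductor-like model of toluene lies within 0.7 kcal/mol of that; the ranking is kept in 191 of 197 ranked pairs; a difference changes by 0.3 kcal/mol in the median, a reaction energy on its own shifts by 3.1 kcal/mol: at least twice as much; whether the continuum model is right in itself, these counts do not say. In this pair the difference changes by 0.3 kcal/mol, within the rule's 0.7 kcal/mol; and the 3-pyridyl member keeps the lower reaction energy from the gas phase to the conductor-like model of toluene.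

How often such an estimate holds was counted on some computed cases of the class; for further cases it may hold less often.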